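The forecaster began from the drawn step, `Cc1ccc(-[c:2]2[n:4][s:5][c:1](=O)[o:6]2)o1>>Cc1ccc([C:2]#[N+:4][S-:5])o1.O=[C:1]=[O:6]`. As drawn, from left to right, this step is a loss of carbon dioxide from a 1,3,4-oxathiazol-2-one to a nitrile sulfide.

Reading the drawing needs no calculation. The five-membered ring holds C2, N4, S5, C1 and O6; C1 carries the carbonyl oxygen, and C2 carries the methylfuryl group. Two ring bonds break, C2-O6 and S5-C1. On the right of the arrow, C2-N4 is drawn as a triple bond and C1-O6 as a double bond of carbon dioxide. What remains to be known is how the two breaking bonds share the motion, and what the passage costs.

The forecaster reasoned that both ring bonds would break in one motion. It expected C2-O6 to run well ahead of S5-C1. The forecaster argued that positive character on C2 would be eased by the nitrogen lone pair and by the methylfuryl group, while negative charge should collect on O6. S5-C1 was thought to be longer and softer from the outset, so it should stretch only moderately. The forecaster reasoned that two sigma bonds would have to break before the products gained their pi stabilisation, and it assumed that zwitterionic character would add to the cost. The forecaster concluded that the transition state should lie midway along the path, resembling neither the products nor the reactant.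

Each of those ideas needs a number, so the questions go one at a time. What happens to the carbon-oxygen bond on the way to the saddle point? The calculation has C2-O6 measuring 1.37 Å at the reactant end of the path and C2-O6 measuring 2.04 Å at the transition state. The forecast of 1.95 Å for C2-O6 came out 0.09 Å too short, which counts as a hit.

The same question goes to the sulfur-carbon bond. The optimised structures have S5-C1 measuring 1.79 Å at the reactant end of the path and S5-C1 measuring 2.18 Å at the transition state. The forecast of 2.15 Å for S5-C1 came out 0.03 Å too short, which counts as a hit.

Is this structure a genuine saddle point, and which motion carries it across? It has a single imaginary frequency of 428i cm-1. C2-O6 makes up 62% of the stretching of the two breaking bonds in the imaginary mode, and S5-C1 makes up 38% of the stretching of the two breaking bonds in the imaginary mode. A sceptic also asks whether anything interrupts the passage. Here, the path has a single stage.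

How high, then, does the saddle point stand? An energy means nothing until its terms are named, and here what follows is electronic energy at ωB97X-D/def2-TZVP on geometries from B3LYP-D3(BJ)/def2-SVP in the gas phase wherever nothing else is named, with each barrier counted from the reactant at its lowest located minimum. The calculation gives a barrier in electronic energy above the reactant at its lowest located minimum at ωB97X-D/def2-TZVP//B3LYP-D3(BJ)/def2-SVP in the gas phase that comes to 41.7 kcal/mol. The blind forecast of 33.0 kcal/mol for the barrier in electronic energy above the reactant at its lowest located minimum at ωB97X-D/def2-TZVP//B3LYP-D3(BJ)/def2-SVP in the gas phase came out 8.7 kcal/mol too low.

And where do the products stand against the reactant? Next comes a 16.7 kcal/mol reaction energy in electronic energy between the separate, relaxed molecules of the two sides at ωB97X-D/def2-TZVP//B3LYP-D3(BJ)/def2-SVP in the gas phase.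

Lengths and energies leave one matter open: how much of each bond has gone at the saddle point. For that a further convention is needed, and the charges are IAO charges and the bond orders are of Wiberg's kind, in the IAO basis, at B3LYP-D3(BJ)/def2-SVP. The saddle point shows a bond order of 0.27 for C2-O6 at the transition state and a bond order of 0.54 for S5-C1. What of the two bonds drawn with a new multiple character on the right of the arrow? The same structure has a bond order of 2.19 for C2-N4 and a bond order of 1.54 for C1-O6.

Do the atoms at the sulfur-carbon bond show anything on the way? The calculation places S5 with a charge of 0.35 e at the reactant end of the path beside S5 with a charge of 0.11 e at the transition state. For the carbon partner it places C1 with a charge of 0.37 e at the reactant end of the path beside C1 with a charge of 0.51 e at the transition state.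

Bond orders alone give no measure of progress, since each must be set against its own start and end. On that measure, C2-O6 has made 73% of its change in bond order, and S5-C1 has made 48% of its change in bond order. At the transition state, C2-O6 is further along than S5-C1, and the structure has a synchronicity of 0.79 at the transition state. Across the pair, the two breaking bonds have made 61% of their change in bond order on average at the transition state. As to the place of the saddle point along the path, the blind forecast that the transition state would be central does not hold: this is a late transition state.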